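Which bonds change in the step below, what does each reacting atom bear, how far does its barrier differ between two kinds of calculation on one set of geometries, and what is to be allowed for on a next step of its class?

In `COC(=O)O[C:6](=[CH2:3])[CH-:2][N+:1]#[C:4]C>>COC(=O)O[C:6]1=[CH:2][N:1]=[C:4](C)[CH2:3]1`, a methyl group stands on C4, and a methyl carbonate group stands on C6, bound to it through an oxygen atom. As drawn, from left to right, this step is a 1,5-electrocyclisation of a C-vinyl nitrile ylide.

C3 is a methylene end with two hydrogens, C2 carries one hydrogen, and C6 carries none. The reacting atoms form an open chain of five, running from C3 through C6, C2 and N1 to C4. In the reactant, C3 and C6 share a double bond, C6 and C2 a single bond, C2 and N1 a single bond, and N1 and C4 a triple bond. The drawn formal charges stand on neighbouring atoms: minus on C2, plus on N1. The methyl group and the methyl carbonate group lie outside this chain, and none of their own bonds is among those that change.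

The two ends of the chain meet: C4-C3 forms, and it is the one new bond of the step. No bond breaks. Along the chain, C2-C6 rises to a double bond, C6-C3 drops to a single bond, and C4-N1 drops from a triple to a double bond.

The product `COC(=O)O[C:6]1=[CH:2][N:1]=[C:4](C)[CH2:3]1` is neutral as drawn and holds a new five-membered ring of four carbons and one nitrogen. C3 keeps its two hydrogens as the methylene of that ring.

Both barriers are electronic energies in the gas phase, counted from the reactant at its lowest located minimum, on geometries from B3LYP-D3(BJ)/def2-SVP. From B3LYP-D3(BJ)/def2-SVP to B3LYP-D3(BJ)/def2-TZVP this step's barrier goes from 14.3 kcal/mol to 13.8 kcal/mol: by -0.5 kcal/mol. Its class, 39 steps computed alike, has a median of -0.7 kcal/mol for that change, with eight of ten from -1.1 kcal/mol to -0.5 kcal/mol: this step lies at the upper edge of that span. The barrier at B3LYP-D3(BJ)/def2-SVP with the class's median added came within 0.4 kcal/mol of the barrier at B3LYP-D3(BJ)/def2-TZVP in eight of ten or more of these steps: allow for as much on a next step of the class. This step's own sum, 13.6 kcal/mol, misses its barrier at B3LYP-D3(BJ)/def2-TZVP by 0.2 kcal/mol: within the allowance; without the median added the miss is 0.5 kcal/mol; this step is one of the 39 steps counted.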